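`O[C:4]1([OH:3])C[CH2:8]1.[N:7]#[N:6]`

Two bonds have to be made, N6-H3 and C8-N7, and two have to be broken, O3-H3 and C8-C4. The starting materials are `O[C:4]1([OH:3])C[CH2:8]1`, a three-membered carbon ring with two hydroxyl groups on C4, and the nitrogen molecule, `[N:7]#[N:6]`. Reading the drawings as a synthetic chemist, I see H3 leave the hydroxyl oxygen O3 and end up on N6, while C8 lets go of C4 and picks up N7. The three-membered ring opens. C4-O3 rises to a double bond, so C4 becomes the carbon of a carboxylic acid, and N7-N6 drops to a double bond. The product is `[H]/N=N\CCC(=O)O`. All of this belongs to the same step, and at the saddle point the reacting atoms form a ring of six atoms.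

How high does that saddle point stand above the two separated molecules? And how much does the number depend on the level chosen?

The saddle point and the minima on both sides were optimised at B3LYP-D3(BJ)/def2-SVP; the other two levels are single points on those geometries. The level is B3LYP-D3(BJ)/def2-SVP in the gas phase and the energies are given in electronic energy, unless something else is named; a barrier is counted from the separated molecules. The calculation finds a barrier in electronic energy above the separated molecules at B3LYP-D3(BJ)/def2-SVP in the gas phase that comes to 48.5 kcal/mol.

A second level, applied to the same structures, yields a barrier in electronic energy above the separated molecules at M06-2X/def2-TZVP//B3LYP-D3(BJ)/def2-SVP in the gas phase that comes to 66.7 kcal/mol. Put as a shift, going from B3LYP-D3(BJ)/def2-SVP to M06-2X/def2-TZVP//B3LYP-D3(BJ)/def2-SVP, in electronic energy in the gas phase, raises the barrier, counted from the separated molecules, by 18.1 kcal/mol.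

A third level on those structures brings a barrier in electronic energy above the separated molecules at ωB97M-V/def2-TZVP//B3LYP-D3(BJ)/def2-SVP in the gas phase that comes to 65.6 kcal/mol. As a shift from the starting level, going from B3LYP-D3(BJ)/def2-SVP to ωB97M-V/def2-TZVP//B3LYP-D3(BJ)/def2-SVP, in electronic energy in the gas phase, raises the barrier, counted from the separated molecules, by 17.1 kcal/mol.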